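Two bonds have to break in `C[C:2]1=[CH:4][C@@:11]2(C3OCCO3)[N:7]=[N:8][C@@H:9]1[N:10]=[N:6]2>>C[c:2]1[cH:9][n:8][n:7][c:11](C2OCCO2)[cH:4]1.[N:6]#[N:10]`: C9-N10 and N6-C11. No bond has to be made between atoms that start apart: every bond of the products joins atoms already bonded in the reactant. N6 and N10 form a bridge between C11 and C9, and each end of that bridge is held by one of the two bonds that must go.

The step drawn here, read from left to right, is a retro-Diels-Alder loss of dinitrogen from the bicyclic adduct of an azine and an alkyne.

What stays behind? C2, C4, C11, N7, N8 and C9 form a six-membered ring in the reactant, and that ring remains in `C[c:2]1[cH:9][n:8][n:7][c:11](C2OCCO2)[cH:4]1`, with the methyl group on C2 and the dioxolane ring on C11. Its drawn double bonds are C2-C4 and N7-N8. In the product, C9-C2, C9-N8, C11-C4 and C11-N7 gain double-bond character. N10-N6 ends as the triple bond of `N#N`.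

The saddle point and the minima on both sides were optimised at B3LYP-D3(BJ)/def2-SVP in the gas phase; every other level named below is a single point on those structures. How high is the barrier, and how much does the number differ from level to level? Unless the sentence names something else, read every energy as electronic energy at B3LYP-D3(BJ)/def2-SVP in the gas phase and every barrier as measured from the reactant at its lowest located minimum.

Start with the dispersion term. What does it do to the barrier? At B3LYP-D3(BJ)/def2-SVP, in electronic energy, the D3(BJ) dispersion term moves the barrier, counted from the reactant at its lowest located minimum, by 0.2 kcal/mol: the two values count as about the same.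

Next comes a change of basis set, the single point at B3LYP-D3(BJ)/6-31G(d). What does this change do? With B3LYP-D3(BJ)/def2-SVP as the reference, B3LYP-D3(BJ)/6-31G(d)//B3LYP-D3(BJ)/def2-SVP moves the barrier, counted from the reactant at its lowest located minimum, by no more than 0.2 kcal/mol, in electronic energy in the gas phase: the two values count as about the same.

The third single point changes functional and basis set at once: ωB97M-V/def2-TZVP. What does it do to the barrier? With B3LYP-D3(BJ)/def2-SVP as the reference, ωB97M-V/def2-TZVP//B3LYP-D3(BJ)/def2-SVP moves the barrier, counted from the reactant at its lowest located minimum, by no more than 1.0 kcal/mol, in electronic energy in the gas phase: the two values count as about the same.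

With the shifts settled, what are the barriers themselves, taken in that order of levels? In the calculation, one set of structures, the saddle point and the minima on both sides as optimised at B3LYP-D3(BJ)/def2-SVP, gives a barrier in electronic energy above the reactant at its lowest located minimum in the gas phase of 1.5 kcal/mol at B3LYP-D3(BJ)/def2-SVP, 1.3 kcal/mol at B3LYP/def2-SVP, 1.3 kcal/mol at B3LYP-D3(BJ)/6-31G(d) and 2.5 kcal/mol at ωB97M-V/def2-TZVP.

Now the two sides of the reaction: what separates the bicyclic reactant from the two products? The calculation finds a reaction energy that comes to -59.1 kcal/mol in electronic energy between the separate, relaxed molecules of the two sides at B3LYP-D3(BJ)/def2-SVP in the gas phase. Beside it stands a reaction energy that comes to -65.0 kcal/mol in electronic energy between the separate, relaxed molecules of the two sides at B3LYP/def2-SVP//B3LYP-D3(BJ)/def2-SVP in the gas phase. The basis-set change brings a reaction energy that comes to -57.3 kcal/mol in electronic energy between the separate, relaxed molecules of the two sides at B3LYP-D3(BJ)/6-31G(d)//B3LYP-D3(BJ)/def2-SVP in the gas phase. The remaining single point brings a reaction energy that comes to -61.6 kcal/mol in electronic energy between the separate, relaxed molecules of the two sides at ωB97M-V/def2-TZVP//B3LYP-D3(BJ)/def2-SVP in the gas phase.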